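Question: how high is the barrier, and what does the transition state look like, when `COC(=O)[C:1](C#N)=[N+:6]=[N-:5]` and `[CH:2]#[C:3]OC` close to `COC(=O)[C@]1(C#N)C=C(OC)N=N1`?

The forecaster could see the two drawn reactants, the product and the list of bonds that change. It could see no energy, no length and no bond order from the calculation. From the drawings anyone can read the following. C1 carries an ester group and a cyano group and is joined to N6, which is joined to the terminal N5. In the alkyne, C3 carries a methoxy group and C2 carries a hydrogen. Two bonds form, C1-C2 and N5-C3, and the product holds a five-membered ring. In the names used from now on, partner A is `COC(=O)[C:1](C#N)=[N+:6]=[N-:5]`, which bears C1, N5 and N6, and partner B is `[CH:2]#[C:3]OC`, which bears C2 and C3.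

The forecaster mistakenly reasoned that the two groups on C1 would make this carbon the most electrophilic site of its molecule, though in a diazo compound the carbon is the nucleophilic end and the terminal nitrogen is the usual electrophilic site. It reasoned that the methoxy group on C3 would push electron density onto C2 and make C2 the nucleophilic end of the alkyne. The strongest overlap was therefore expected at the contact of C1 and C2. N5 was thought, on that mistaken premise about C1, to be a poorer electrophile, and C3 was thought to be the less nucleophilic carbon, so the forecaster expected N5-C3 to be clearly the longer of the two contacts at the saddle point. The forecaster argued that such a pairing of opposite characters should make the barrier lower than that of an unpolarized cycloaddition. It also expected the complex of the two molecules to add some stabilization to the starting point of the count. The forecaster concluded that the transition state should lie early, since it pictured both new bonds as still long and the ring as still open.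

Now the geometry. The reacting atoms form a ring of five atoms at the saddle point, and the optimised structure has C1-C2 at 2.30 Å at the transition state. On this contact, the forecast of 2.20 Å for C1-C2 is 0.10 Å shorter than the calculated value and counts as a hit. The other contact is found as N5-C3 at 2.15 Å. The forecast of 2.55 Å for N5-C3 is 0.40 Å longer than the calculated value. The guess that N5-C3 would be clearly the longer contact does not hold: it is the shorter.

The next question is how far the bonds have come. A word on terms: by bond order is meant the Wiberg bond order in the IAO basis, by charge the IAO charge, at B3LYP-D3(BJ)/def2-SVP. In the calculation, C1-C2 has covered 26% of the way to its product bond order at the transition state, and N5-C3 has covered 28% of the way to its product bond order. In the motion across the saddle point, of the stretching of the two forming bonds in the imaginary mode, C1-C2 makes up 50%. As to where the saddle point lies on the path, the blind forecast that the transition state would be early holds: this is an early transition state.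

What remains is the height of the climb. The convention for the energies is this: barriers are counted from the complex of the two partners; unless something else is named they are given in electronic energy, in the gas phase, at ωB97M-V/def2-TZVP//B3LYP-D3(BJ)/def2-SVP. The computed path ends with a -48.7 kcal/mol reaction energy in electronic energy between the minima at the two ends of the path at ωB97M-V/def2-TZVP//B3LYP-D3(BJ)/def2-SVP in the gas phase. The climb itself comes out as a 24.8 kcal/mol barrier in electronic energy above the complex of the two partners at ωB97M-V/def2-TZVP//B3LYP-D3(BJ)/def2-SVP in the gas phase. For the height, the blind forecast of 13.0 kcal/mol for the barrier in electronic energy above the complex of the two partners at ωB97M-V/def2-TZVP//B3LYP-D3(BJ)/def2-SVP in the gas phase lies 11.8 kcal/mol under the calculated value.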